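In `CC(C)[N:7]=[N+:4]=[N-:8].C1COC([C:5]#[CH:9])O1>>CC(C)[n:7]1[n:4][n:8][c:5](C2OCCO2)[cH:9]1`, N7 is the azide nitrogen that carries the isopropyl group, N4 is the central nitrogen with the formal positive charge, and N8 is the terminal nitrogen with the formal negative charge. On the alkyne, C9 bears a hydrogen, whereas C5 bears a saturated ring of five atoms, two of them oxygen. The step drawn here, read from left to right, is a 1,3-dipolar cycloaddition of an azide to an alkyne. N7-C9 and N8-C5 are the two bonds that form. In the product the isopropyl group stands on N7, next to the hydrogen-bearing C9, and the oxygen-containing ring stands on C5, next to N8.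

At the saddle point, the reacting atoms N7, N4, N8, C5 and C9 form a ring of five atoms. That saddle point and the minima on both sides were optimised at B3LYP-D3(BJ)/def2-SVP, in the gas phase. Every other level here is a single point on those structures. How high is the barrier at the level of the geometry, and what is the reaction energy? How far does each number differ from level to level?

Unless the sentence names something else, read every energy as electronic energy at B3LYP-D3(BJ)/def2-SVP in the gas phase and every barrier as measured from the complex of the two partners. The calculation gives a 19.7 kcal/mol barrier at B3LYP-D3(BJ)/def2-SVP in the gas phase, in electronic energy, above the complex of the two partners. For the step as a whole, it finds a reaction energy of -71.2 kcal/mol at B3LYP-D3(BJ)/def2-SVP in the gas phase, in electronic energy, between the minima at the two ends of the path.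

What does a change of basis set alone do to these numbers? One single point yields an 18.6 kcal/mol barrier at B3LYP-D3(BJ)/6-31G(d)//B3LYP-D3(BJ)/def2-SVP in the gas phase, in electronic energy, above the complex of the two partners. Beside it stands a reaction energy of -71.9 kcal/mol at B3LYP-D3(BJ)/6-31G(d)//B3LYP-D3(BJ)/def2-SVP in the gas phase, in electronic energy, between the minima at the two ends of the path. Going from B3LYP-D3(BJ)/def2-SVP to B3LYP-D3(BJ)/6-31G(d)//B3LYP-D3(BJ)/def2-SVP, in electronic energy in the gas phase, lowers the barrier, counted from the complex of the two partners, by 1.1 kcal/mol. A second basis set brings a 21.0 kcal/mol barrier at B3LYP-D3(BJ)/def2-TZVP//B3LYP-D3(BJ)/def2-SVP in the gas phase, in electronic energy, above the complex of the two partners. The same single point returns a reaction energy of -65.2 kcal/mol at B3LYP-D3(BJ)/def2-TZVP//B3LYP-D3(BJ)/def2-SVP in the gas phase, in electronic energy, between the minima at the two ends of the path. Going from B3LYP-D3(BJ)/def2-SVP to B3LYP-D3(BJ)/def2-TZVP//B3LYP-D3(BJ)/def2-SVP, in electronic energy in the gas phase, raises the barrier, counted from the complex of the two partners, by 1.3 kcal/mol.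

What do two other functionals give on these same structures? The next single point arrives at a 22.7 kcal/mol barrier at ωB97M-V/def2-TZVP//B3LYP-D3(BJ)/def2-SVP in the gas phase, in electronic energy, above the complex of the two partners. For the whole step, it yields a reaction energy of -73.3 kcal/mol at ωB97M-V/def2-TZVP//B3LYP-D3(BJ)/def2-SVP in the gas phase, in electronic energy, between the minima at the two ends of the path. Going from B3LYP-D3(BJ)/def2-SVP to ωB97M-V/def2-TZVP//B3LYP-D3(BJ)/def2-SVP, in electronic energy in the gas phase, raises the barrier, counted from the complex of the two partners, by 3.0 kcal/mol. The remaining level shows a 24.4 kcal/mol barrier at ωB97X-D/def2-TZVP//B3LYP-D3(BJ)/def2-SVP in the gas phase, in electronic energy, above the complex of the two partners. Its value for the whole step is a reaction energy of -72.7 kcal/mol at ωB97X-D/def2-TZVP//B3LYP-D3(BJ)/def2-SVP in the gas phase, in electronic energy, between the minima at the two ends of the path. Going from B3LYP-D3(BJ)/def2-SVP to ωB97X-D/def2-TZVP//B3LYP-D3(BJ)/def2-SVP, in electronic energy in the gas phase, raises the barrier, counted from the complex of the two partners, by 4.7 kcal/mol.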